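Student: How high is the barrier for this azide and this alkyne, and how far does the number depend on the level of theory?

Tutor: Let us begin with the drawing: `N#CC[N:8]=[N+:3]=[N-:4].COC(C[C:1]#[CH:9])OC>>COC(C[c:1]1[n:4][n:3][n:8](CC#N)[cH:9]1)OC`. On the azide, N8 carries a methylene group with a cyano group on it, N4 is the terminal nitrogen, and N3 stands between them. On the alkyne, C9 is the terminal carbon and bears a hydrogen, while C1 carries a methylene group that leads to a carbon with two methoxy groups. Comparing the two sides, N8-C9 forms and N4-C1 forms. The product has a five-membered ring of three nitrogens and two carbons.

The step drawn here, read from left to right, is a 1,3-dipolar cycloaddition of an azide to an alkyne.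

The saddle point and the minima on both sides were optimised at B3LYP-D3(BJ)/def2-SVP, and each further level here is a single point on those geometries. Two questions are open. How high is the barrier at the level of the geometry, and what does each other level give on the same structures?

The level is B3LYP-D3(BJ)/def2-SVP in the gas phase, the energies are given in electronic energy and a barrier is counted from the separated molecules, unless something else is named. The climb from the two molecules to the saddle point comes to a barrier of 12.9 kcal/mol in electronic energy above the separated molecules at B3LYP-D3(BJ)/def2-SVP in the gas phase. For the whole step, the calculation arrives at a reaction energy of -76.3 kcal/mol in electronic energy between the separate, relaxed molecules of the two sides at B3LYP-D3(BJ)/def2-SVP in the gas phase.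

Take a change of basis set next. Now the saddle point stands at a barrier of 16.4 kcal/mol in electronic energy above the separated molecules at B3LYP-D3(BJ)/def2-TZVP//B3LYP-D3(BJ)/def2-SVP in the gas phase. The whole step comes to a reaction energy of -67.6 kcal/mol in electronic energy between the separate, relaxed molecules of the two sides at B3LYP-D3(BJ)/def2-TZVP//B3LYP-D3(BJ)/def2-SVP in the gas phase. Going from B3LYP-D3(BJ)/def2-SVP to B3LYP-D3(BJ)/def2-TZVP//B3LYP-D3(BJ)/def2-SVP, in electronic energy in the gas phase, raises the barrier, counted from the separated molecules, by 3.5 kcal/mol.

What about a new functional on the original basis set? The answer is a barrier of 12.9 kcal/mol in electronic energy above the separated molecules at PBE0-D3(BJ)/def2-SVP//B3LYP-D3(BJ)/def2-SVP in the gas phase, and for the whole step we have a reaction energy of -85.6 kcal/mol in electronic energy between the separate, relaxed molecules of the two sides at PBE0-D3(BJ)/def2-SVP//B3LYP-D3(BJ)/def2-SVP in the gas phase. Going from B3LYP-D3(BJ)/def2-SVP to PBE0-D3(BJ)/def2-SVP//B3LYP-D3(BJ)/def2-SVP, in electronic energy in the gas phase, moves the barrier, counted from the separated molecules, by 0.0 kcal/mol: the two values count as about the same.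

Another functional, on the basis set of the second level, brings a barrier of 21.4 kcal/mol in electronic energy above the separated molecules at M06-2X/def2-TZVP//B3LYP-D3(BJ)/def2-SVP in the gas phase. Its value for the whole step is a reaction energy of -71.8 kcal/mol in electronic energy between the separate, relaxed molecules of the two sides at M06-2X/def2-TZVP//B3LYP-D3(BJ)/def2-SVP in the gas phase. Going from B3LYP-D3(BJ)/def2-SVP to M06-2X/def2-TZVP//B3LYP-D3(BJ)/def2-SVP, in electronic energy in the gas phase, raises the barrier, counted from the separated molecules, by 8.5 kcal/mol.

The final level differs in functional and in basis set alike, and it yields a barrier of 18.4 kcal/mol in electronic energy above the separated molecules at ωB97X-D/6-311+G(d,p)//B3LYP-D3(BJ)/def2-SVP in the gas phase. Beside that stands a reaction energy of -76.7 kcal/mol in electronic energy between the separate, relaxed molecules of the two sides at ωB97X-D/6-311+G(d,p)//B3LYP-D3(BJ)/def2-SVP in the gas phase. Going from B3LYP-D3(BJ)/def2-SVP to ωB97X-D/6-311+G(d,p)//B3LYP-D3(BJ)/def2-SVP, in electronic energy in the gas phase, raises the barrier, counted from the separated molecules, by 5.5 kcal/mol.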